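Student: How much does the barrier of this step depend on the level of theory?

Tutor: Start with the bonds that have to be made and broken in `CC(=O)N1[CH2:6][CH:9]=[C:2](c2ccncc2)[CH2:8]1>>CC(=O)n1[cH:6][cH:9][c:2](-c2ccncc2)[cH:8]1.[H][H]`: H6-H8 forms, while H6-C6 breaks and C8-H8 breaks. Now look at where those two hydrogens sit. The ring has five members: the nitrogen, C6, C9, C2 and C8. C6 and C8 are both joined to the nitrogen, which also carries the acetyl group, and C2 carries the pyridine ring. So the two hydrogens leave from the two ring carbons beside the nitrogen, and they leave as one molecule. In a drawing of the product with alternating bonds, C6-C9 and C2-C8 gain double-bond character, and C9-C2 drops to a single bond.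

As drawn, from left to right, this step is a loss of dihydrogen from a five-membered ring (a 1,4-elimination across the ring).

The saddle point and the minima on both sides were optimised at B3LYP-D3(BJ)/def2-SVP, and every other level is a single point on those geometries. That leaves three questions. What does each further level do to the barrier? How high is the barrier at each level? And what does the reaction energy come to, level by level?

Unless something else is named, an energy here is an electronic energy at B3LYP-D3(BJ)/def2-SVP in the gas phase and a barrier is counted from the reactant at its lowest located minimum.

Three further levels use one functional with three basis sets, and a fourth uses another functional with the third of those basis sets. Take the shifts one level at a time. In electronic energy in the gas phase, the change from B3LYP-D3(BJ)/def2-SVP to M06-2X/6-31G(d)//B3LYP-D3(BJ)/def2-SVP raises the barrier, counted from the reactant at its lowest located minimum, by 5.1 kcal/mol. Next, in electronic energy in the gas phase, the change from B3LYP-D3(BJ)/def2-SVP to M06-2X/6-311+G(d,p)//B3LYP-D3(BJ)/def2-SVP raises the barrier, counted from the reactant at its lowest located minimum, by 4.1 kcal/mol. With the third basis set, in electronic energy in the gas phase, the change from B3LYP-D3(BJ)/def2-SVP to M06-2X/def2-TZVP//B3LYP-D3(BJ)/def2-SVP raises the barrier, counted from the reactant at its lowest located minimum, by 4.0 kcal/mol. Then comes the other functional: in electronic energy in the gas phase, the change from B3LYP-D3(BJ)/def2-SVP to ωB97M-V/def2-TZVP//B3LYP-D3(BJ)/def2-SVP raises the barrier, counted from the reactant at its lowest located minimum, by 2.6 kcal/mol.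

Now for the barriers themselves, in the same order. The starting value is a barrier that comes to 57.8 kcal/mol in electronic energy above the reactant at its lowest located minimum at B3LYP-D3(BJ)/def2-SVP in the gas phase. Next stands a barrier that comes to 62.9 kcal/mol in electronic energy above the reactant at its lowest located minimum at M06-2X/6-31G(d)//B3LYP-D3(BJ)/def2-SVP in the gas phase. After it comes a barrier that comes to 61.9 kcal/mol in electronic energy above the reactant at its lowest located minimum at M06-2X/6-311+G(d,p)//B3LYP-D3(BJ)/def2-SVP in the gas phase. The third basis set brings a barrier that comes to 61.8 kcal/mol in electronic energy above the reactant at its lowest located minimum at M06-2X/def2-TZVP//B3LYP-D3(BJ)/def2-SVP in the gas phase. The other functional brings a barrier that comes to 60.4 kcal/mol in electronic energy above the reactant at its lowest located minimum at ωB97M-V/def2-TZVP//B3LYP-D3(BJ)/def2-SVP in the gas phase.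

That leaves the two ends of the reaction, taken in the same order of levels. The starting value here is a reaction energy of 15.7 kcal/mol in electronic energy between the separate, relaxed molecules of the two sides at B3LYP-D3(BJ)/def2-SVP in the gas phase. Next stands a reaction energy of 17.8 kcal/mol in electronic energy between the separate, relaxed molecules of the two sides at M06-2X/6-31G(d)//B3LYP-D3(BJ)/def2-SVP in the gas phase. After it comes a reaction energy of 16.5 kcal/mol in electronic energy between the separate, relaxed molecules of the two sides at M06-2X/6-311+G(d,p)//B3LYP-D3(BJ)/def2-SVP in the gas phase. The third basis set brings a reaction energy of 15.2 kcal/mol in electronic energy between the separate, relaxed molecules of the two sides at M06-2X/def2-TZVP//B3LYP-D3(BJ)/def2-SVP in the gas phase. The other functional brings a reaction energy of 17.0 kcal/mol in electronic energy between the separate, relaxed molecules of the two sides at ωB97M-V/def2-TZVP//B3LYP-D3(BJ)/def2-SVP in the gas phase.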